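Let us begin with what is drawn on the board. On one side we have `N#CC[N:9]=[N+:5]=[N-:7]`, on the other `N#C[CH:8]=[CH2:2]`. The azide is a chain of three nitrogens: N9 carries the cyanomethyl group, N5 stands in the middle with its formal plus charge, and N7 is the bare terminal atom with the formal minus charge. The alkene has two unlike carbons: C8 carries the cyano group and one hydrogen, while C2 is a plain methylene end with two hydrogens. Each molecule thus brings one end with a group on it and one end without.

The two ends of the azide have to meet the two ends of the alkene, and there are two ways to lay one pair across the other. In the substituted carbon at terminal nitrogen path, `N#CC[N:9]=[N+:5]=[N-:7].N#C[CH:8]=[CH2:2]>>N#CC[N:9]1[N:5]=[N:7][C@@H:8](C#N)[CH2:2]1`, the new bonds are N9-C2 and N7-C8. In the substituted carbon at substituted nitrogen path, `N#CC[N:9]=[N+:5]=[N-:7].N#C[CH:8]=[CH2:2]>>N#CC[N:9]1[N:5]=[N:7][CH2:2][C@H:8]1C#N`, the new bonds are N9-C8 and N7-C2. Either way two bonds form, C2-C8 drops to a single bond, N9-N5 drops to a single bond, and a ring of five atoms closes. One way gives `N#CC[N:9]1[CH2:2][C@H:8](C#N)[N:7]=[N:5]1`, where the cyanomethyl group on N9 and the cyano group on C8 have C2 between them. The other gives `N#CC[N:9]1[N:5]=[N:7][CH2:2][C@H:8]1C#N`, where N9 and C8 are neighbours in the ring and the two groups stand on adjacent atoms.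

Before any energy goes up, let us hear what a forecaster would say from the structures alone. The forecaster reasoned that the cyano group would put the large lobe of the accepting orbital of the alkene on C2. It thought that the donor orbital of the azide would have its larger lobe on N9. The forecaster reasoned that azide donor with alkene acceptor would be the dominant pairing, which should bring N9 onto C2 and force C8 onto N7. The forecaster argued that C8 beside N9 would put the two groups on adjacent ring atoms, and that bonding C8 to N7 would separate them across the ring. The forecaster judged that the cyanomethyl group would soften this preference without reversing it. The forecaster expected that the substituted carbon at terminal nitrogen path would have the lower barrier.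

Our energies need a convention: unless something else is named, an energy here is an electronic energy at ωB97M-V/def2-TZVP on geometries from B3LYP-D3(BJ)/def2-SVP in the gas phase, and a barrier is counted from the separated molecules. The blind forecast that the substituted carbon at terminal nitrogen path would have the lower barrier holds: the barrier in electronic energy above the separated molecules at ωB97M-V/def2-TZVP//B3LYP-D3(BJ)/def2-SVP in the gas phase on the substituted carbon at terminal nitrogen path, 17.6 kcal/mol, is lower than that on the substituted carbon at substituted nitrogen path, 18.7 kcal/mol. As for the size of the gap, the blind forecast of 2.0 kcal/mol for the gap by which the substituted carbon at terminal nitrogen path would lie below the other, both barriers taken in electronic energy above the separated molecules at ωB97M-V/def2-TZVP//B3LYP-D3(BJ)/def2-SVP in the gas phase, came out 0.9 kcal/mol too large, which counts as a hit.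

On the board, then, the barrier in electronic energy above the separated molecules at ωB97M-V/def2-TZVP//B3LYP-D3(BJ)/def2-SVP in the gas phase of the substituted carbon at substituted nitrogen path lies 1.1 kcal/mol above that of the substituted carbon at terminal nitrogen path. The substituted carbon at terminal nitrogen path is favoured over the substituted carbon at substituted nitrogen path, of the paths computed.

What do the two transition states look like? In each, the reacting atoms form a ring of five atoms: N9, N5, N7 and the two alkene carbons. We need one more convention here: by bond order is meant the Wiberg bond order in the IAO basis, by charge the IAO charge, at B3LYP-D3(BJ)/def2-SVP. Where do the saddle points sit on the way to the ring? The transition state is early in both paths. The two paths are about the same in the mean share of their change in bond order that the two forming bonds have made, the charge on N9 and the synchronicity, all at the transition state.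

Now we look at the atoms around the ring, starting with N7, the bare end of the azide. The charge on N7 at the transition state of the substituted carbon at terminal nitrogen path, -0.10 e, is more positive than that at the transition state of the substituted carbon at substituted nitrogen path, -0.13 e. Next come the two alkene carbons, C2 and then C8. The substituted carbon at terminal nitrogen path shows -0.21 e on C2 at the transition state of the substituted carbon at terminal nitrogen path and -0.21 e on C8. The substituted carbon at substituted nitrogen path shows -0.25 e on C2 at the transition state of the substituted carbon at substituted nitrogen path and -0.15 e on C8.

And the two closed rings at the far side of the step? The reaction energy in electronic energy between the separate, relaxed molecules of the two sides at ωB97M-V/def2-TZVP//B3LYP-D3(BJ)/def2-SVP in the gas phase on the substituted carbon at terminal nitrogen path, -27.9 kcal/mol, and that on the substituted carbon at substituted nitrogen path, -28.7 kcal/mol, are about the same.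

One more pair of barriers goes on the board. The barrier in electronic energy above the separated molecules at B3LYP-D3(BJ)/def2-SVP in the gas phase on the substituted carbon at terminal nitrogen path, 11.8 kcal/mol, and that on the substituted carbon at substituted nitrogen path, 12.4 kcal/mol, are about the same.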